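`C[CH:6]=[C:2]=O.O=[N+]([O-])c1cccc([CH:7]=[O:3])c1`

Two bonds have to be made, C6-C7 and C2-O3, and in the same step the double bonds C6-C2 and C7-O3 each drop to a single bond: `C[CH:6]=[C:2]=O.O=[N+]([O-])c1cccc([CH:7]=[O:3])c1>>C[C@H:6]1[C:2](=O)[O:3][C@H:7]1c1cccc([N+](=O)[O-])c1`. The first molecule is methylketene, `C[CH:6]=[C:2]=O`. Its three heavy atoms of the cumulated chain run from C6 through C2 to an unlabelled oxygen atom. C6 bears a methyl group and one hydrogen. C2 bears no hydrogen and no substituent: its only neighbours are C6 and that oxygen, which remains doubly bonded to C2 in the product. The second molecule is `O=[N+]([O-])c1cccc([CH:7]=[O:3])c1`, an aromatic aldehyde. C7 is its aldehyde carbon, with one hydrogen and a benzene ring as substituents, and O3 is its carbonyl oxygen. A nitro group stands on the benzene ring, meta to the ring carbon that bears C7. It is drawn with a formal positive charge on nitrogen and a formal negative charge on one of its oxygens, and no atom of it is among the labelled atoms. The product is `C[C@H:6]1[C:2](=O)[O:3][C@H:7]1c1cccc([N+](=O)[O-])c1`, a cyclic ester. Its new ring holds four atoms, three carbons and one oxygen. Read round this ring, the atoms are C2, O3, C7 and C6, and the sequence closes back on C2. C2 is now the carbonyl carbon of the ester, and O3 is the ring oxygen. The methyl group remains on C6 and the nitrophenyl group remains on C7, with the nitro group still meta on its benzene ring, outside the new ring. The two substituents therefore stand on neighbouring ring carbons. C6 and C7 each keep their hydrogen, and both are drawn as stereocentres.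

A card of this reaction's class is counted over 40 reactions that we have computed ourselves, each with a path that joins its two ends; each is, as drawn, a [2+2] cycloaddition of a ketene with a carbonyl compound to a beta-lactone; all of them pair a monosubstituted ketene with an aromatic aldehyde; this reaction, of which the same holds, is not among them. Energies are electronic energies at ωB97M-V/def2-TZVP//B3LYP-D3(BJ)/def2-SVP in the gas phase; a barrier counts from the separated molecules. On the card the middle eight tenths of the barriers run from 12.4 kcal/mol to 24.0 kcal/mol, around a median of 19.0 kcal/mol: that median is the estimate for this reaction. Tried on its own members, each left out in turn, the median of the others misses the calculated barrier by 3.7 kcal/mol on the mean; 30% of these estimates lie within two kcal/mol. This reaction's barrier from the calculation itself is 23.9 kcal/mol. That lies at the upper edge of the span of the card's middle eight tenths. At 4.9 kcal/mol too low, the estimate's miss is larger than the card's mean error of 3.7 kcal/mol. At the saddle point, C6-C7: between 2.45 Å and 2.60 Å in eight of ten of the card's reactions, 2.54 Å in their median, which is the estimate, 2.45 Å in the calculation, 0.09 Å apart; C2-O3: between 1.62 Å and 1.78 Å in eight of ten of the card's reactions, 1.70 Å in their median, which is the estimate, 1.71 Å in the calculation, 0.01 Å apart. Which of the two forming bonds is the longer, the estimate has right: C6-C7. As judged by how far its bonds have changed, the saddle point is early.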